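Notes to self, starting with the groups at the reacting atoms in `Clc1ccc(/[CH:1]=[S+:8]/[O-:5])cc1.C[C:7]#[C:6]C(F)F>>C[C:7]1=[C:6](C(F)F)[C@H:1](c2ccc(Cl)cc2)[S:8][O:5]1`: on the left stand a sulfine and an alkyne with a carbon substituent on each end.

The step drawn here, read from left to right, is a 1,3-dipolar cycloaddition of a sulfine (a thiocarbonyl oxide) to an alkyne.

Sulfine side. C1 bears one hydrogen and a phenyl ring with a chlorine para to C1. None of the bonds in that ring change. C1 is double-bonded to S8, and S8 carries O5. As drawn, S8 has the formal positive charge and O5 the formal negative one. The three atoms C1, S8 and O5 are the part of this molecule that reacts.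

Alkyne side. C6 and C7 share the triple bond. C7 bears a methyl group and C6 a difluoromethyl group, and neither alkyne carbon has a hydrogen. The two ends are therefore distinct, and the labels say which one goes where.

Two bonds form. C1-C6 is a new bond, and it joins the sulfine carbon to the alkyne carbon with the difluoromethyl group. O5-C7 is a new bond, and it joins the oxygen to the alkyne carbon with the methyl group. C1-S8 drops to a single bond. C6-C7, a triple bond in the alkyne, is drawn as a double bond in the product.

New in the product is a five-membered ring of C1, C6, C7, O5 and S8, drawn with no formal charges. C1 now bears its hydrogen, its chlorophenyl ring, S8 and C6, and it is drawn as a stereocentre. C7 now bears O5 beside its methyl group.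

Both barriers are electronic energies in the gas phase, counted from the complex of the two partners, on geometries from B3LYP-D3(BJ)/def2-SVP.

At B3LYP-D3(BJ)/def2-SVP this step's barrier is 16.1 kcal/mol, at B3LYP-D3(BJ)/def2-TZVP 20.5 kcal/mol: a move by +4.4 kcal/mol.

Among the 46 steps of its class computed alike the median move is +4.8 kcal/mol; between +3.8 kcal/mol and +5.6 kcal/mol lie eight of ten: this step lies inside that span.

In eight of ten or more of these steps the class's median, added to the barrier at B3LYP-D3(BJ)/def2-SVP, gave the barrier at B3LYP-D3(BJ)/def2-TZVP to within 1.0 kcal/mol: on a next step of the class computed alike allow for that much.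

For this step too the sum came within the allowance: 20.9 kcal/mol, 0.4 kcal/mol from its barrier at B3LYP-D3(BJ)/def2-TZVP; with nothing added the two barriers lie 4.4 kcal/mol apart; this step is one of the 46 steps counted.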